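In `C[C:7]#[C:5]C.CC[S:1][OH:9]>>CC[S@@:1](/[C:5](C)=[CH:7]/C)=[O:9]`, the C5-S1 and C7-H9 bonds have to be made and the O9-H9 bond has to be broken. As drawn, from left to right, this step is a syn addition of a sulfenic acid to an alkyne over five centres, giving the vinyl sulfoxide. The alkyne is symmetrical as drawn: a triple bond joins C5 and C7, and each of these carbons bears one methyl group. The sulfenic acid carries an ethyl group on S1, which is singly bonded to O9, and O9 bears H9. In the step, H9 passes from O9 to C7, and S1 bonds to C5. In the vinyl sulfoxide, C7-C5 is a double bond, with S1 and H9 drawn on the same side of it. C5 bears S1 and a methyl group, and C7 bears the former H9 and a methyl group. O9 has no hydrogen and is drawn doubly bonded to sulfur, and S1 is drawn as a stereocentre. Both barriers are electronic energies in the gas phase, counted from the separated molecules, on geometries from B3LYP-D3(BJ)/def2-SVP. From B3LYP/def2-SVP to B3LYP-D3(BJ)/def2-SVP this step's barrier goes from 17.5 kcal/mol to 11.2 kcal/mol: by -6.3 kcal/mol. In its class 338 steps are computed alike, median move -6.4 kcal/mol; eight of ten of those steps lie between -9.1 kcal/mol and -5.1 kcal/mol: this step lies inside that span. The barrier at B3LYP-D3(BJ)/def2-SVP of a next step computed alike is estimated by its barrier at B3LYP/def2-SVP with the class's median added, give or take 2.7 kcal/mol: no fewer than eight of ten counted steps lay within the allowance. By themselves this step's two barriers differ by 6.3 kcal/mol; the class's median added gives a sum of 11.1 kcal/mol, 0.1 kcal/mol away: within the allowance. This step is one of the 338 steps counted.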